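The reaction as drawn, `CC(=O)/[CH:8]=[N+:6](/C)[O-:3].C/[CH:2]=[CH:4]\OC(F)(F)F>>CC(=O)[C@@H:8]1[N:6](C)[O:3][C@H:4](OC(F)(F)F)[C@@H:2]1C`, places an acetyl group on C8, which is double-bonded to N6. N6 carries a methyl group and O3, with the formal positive charge on N6 and the formal negative charge on O3. In the other molecule C2 bears a methyl group, C4 bears a trifluoromethoxy group, and C2 and C4 share a double bond. The step drawn here, read from left to right, is a 1,3-dipolar cycloaddition of a nitrone to an alkene. C8-C2 and O3-C4 form and close a five-membered ring. C8-N6 drops to a single bond, and so does C2-C4. The path treated here runs through the exo transition state, with the acetyl carbonyl group s-trans to the C8-N6 double bond.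

The forecaster reasoned that the acetyl group on C8 would lower the barrier by lowering the acceptor orbital. It reasoned that the oxygen on C4 should raise the donor orbital, and that the trifluoromethyl group should pull some of this donation back. The cis pair of substituents on the alkene was thought to add some cost. The forecaster reasoned that the exo arrangement, with the carbonyl group s-trans, would turn the acetyl group away from the ring and the alkene substituents, but it was mistaken about the substituents, which are both cis to the acetyl group in the drawn product. For the whole step the forecaster reasoned that two pi bonds would become two sigma bonds. It expected the lost conjugation of the acetyl group to cost a little, and it expected the step to run downhill.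

The setting, unless another is named: electronic energy, ωB97M-V/def2-TZVP//B3LYP-D3(BJ)/def2-SVP, the gas phase, with a barrier measured from the separated molecules. The calculation arrives at a barrier that comes to 14.0 kcal/mol in electronic energy above the separated molecules at ωB97M-V/def2-TZVP//B3LYP-D3(BJ)/def2-SVP in the gas phase. The blind forecast of 14.0 kcal/mol for the barrier in electronic energy above the separated molecules at ωB97M-V/def2-TZVP//B3LYP-D3(BJ)/def2-SVP in the gas phase was exactly right, which counts as a hit.

The two molecules can also meet in a complex, a second starting point, and the same saddle point then has a barrier that comes to 18.9 kcal/mol in electronic energy above the complex of the two partners at ωB97M-V/def2-TZVP//B3LYP-D3(BJ)/def2-SVP in the gas phase. Counted from the complex of the two partners the barrier in electronic energy at B3LYP-D3(BJ)/def2-SVP in the gas phase is 7.6 kcal/mol higher than counted from the separated molecules. One caution: in a basis of this size each partner borrows the other's basis functions once the two are close, which lowers the complex and the transition state by a few kcal/mol against the separated molecules (basis-set superposition).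

The saddle point and both minima stay as optimised when other methods rescore them. Side by side, the barrier in electronic energy above the separated molecules in the gas phase, always with the saddle point and the minima on both sides as optimised at B3LYP-D3(BJ)/def2-SVP, comes to 8.5 kcal/mol at B3LYP-D3(BJ)/def2-SVP, 12.1 kcal/mol at M06-2X/6-311+G(d,p), 13.4 kcal/mol at PBE0-D3(BJ)/def2-TZVP and 14.0 kcal/mol at ωB97M-V/def2-TZVP. From B3LYP-D3(BJ)/def2-SVP to M06-2X/6-311+G(d,p)//B3LYP-D3(BJ)/def2-SVP the barrier, counted from the separated molecules, rises by 3.6 kcal/mol; both barriers are in electronic energy in the gas phase. From B3LYP-D3(BJ)/def2-SVP to PBE0-D3(BJ)/def2-TZVP//B3LYP-D3(BJ)/def2-SVP the barrier, counted from the separated molecules, rises by 4.9 kcal/mol; both barriers are in electronic energy in the gas phase.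

Continuum solvent comes last. The barrier, counted from the separated molecules, rises by 2.4 kcal/mol on the way from the gas phase into a conductor-like polarizable continuum model of acetonitrile, at B3LYP-D3(BJ)/def2-SVP, in electronic energy, and the barrier, counted from the separated molecules, rises by 2.4 kcal/mol on the way from the gas phase into the SMD (solvation model based on density) continuum model of acetonitrile, at B3LYP-D3(BJ)/def2-SVP, in electronic energy. The barrier, counted from the separated molecules, rises by 1.4 kcal/mol on the way from the gas phase into a conductor-like polarizable continuum model of toluene, at B3LYP-D3(BJ)/def2-SVP, in electronic energy, and the barrier, counted from the separated molecules, rises by 2.2 kcal/mol on the way from the gas phase into the SMD (solvation model based on density) continuum model of toluene, at B3LYP-D3(BJ)/def2-SVP, in electronic energy.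

The path ends with a -32.1 kcal/mol reaction energy in electronic energy between the minima at the two ends of the path at ωB97M-V/def2-TZVP//B3LYP-D3(BJ)/def2-SVP in the gas phase. It also has a -24.4 kcal/mol reaction energy in electronic energy between the minima at the two ends of the path at B3LYP-D3(BJ)/def2-SVP in the gas phase. The drawn reaction shows a -37.0 kcal/mol reaction energy in electronic energy between the separate, relaxed molecules of the two sides at ωB97M-V/def2-TZVP//B3LYP-D3(BJ)/def2-SVP in the gas phase. The blind forecast of -28.0 kcal/mol for the reaction energy in electronic energy between the separate, relaxed molecules of the two sides at ωB97M-V/def2-TZVP//B3LYP-D3(BJ)/def2-SVP in the gas phase was 9.0 kcal/mol too high.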